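`CC[C:1]#[N+:5][CH2-:7].Fc1cc(F)cc(C[C:4]#[CH:9])c1>>CC[C:1]1=[N:5][CH2:7][CH:9]=[C:4]1Cc1cc(F)cc(F)c1`

`[CH:1]#[N+:5][CH2-:7].Fc1cc(F)cc(C[C:4]#[CH:9])c1>>Fc1cc(F)cc(C[C:4]2=[CH:9][CH2:7][N:5]=[CH:1]2)c1`

One class holds both reactions shown: taken from left to right as drawn, either one is a 1,3-dipolar cycloaddition of a nitrile ylide to an alkyne.

One group separates the two reactions: C1 carries an ethyl group in the ethyl member and a hydrogen atom in the hydrogen member. Two molecules stand on the left-hand side of each. The nitrile ylide is a chain of three atoms, C1, N5 and C7, with a triple bond between C1 and N5, a formal plus charge on N5 and a formal minus charge on the methylene carbon C7. The alkyne has its triple bond between C4 and the terminal carbon C9; C9 bears a hydrogen, and C4 bears a methylene group linked to a benzene ring with two fluorine atoms. One neutral molecule stands on the right-hand side, with a five-membered ring of four carbons and one nitrogen. Around the ring the atoms are C1, N5, C7, C9 and C4. The right-hand side has two new bonds that the left-hand side lacks: C1-C4 and C7-C9. Of the bonds on the left-hand side, none is gone outright. C4-C9 is a double bond on the right-hand side, the triple bond of the ylide is a double bond there too, and the formal charges are gone. The changed group sits directly on C1 on both sides, an atom whose bonds change: at the end of the ylide chain on the left, on a ring carbon on the right.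

The same structures, optimised at B3LYP-D3(BJ)/def2-SVP, are used for both kinds of energy, and the harmonic frequencies come from that level; the reaction energies compared come from the single level B3LYP-D3(BJ)/def2-SVP, for the gas phase; a difference of 1.0 kcal/mol or less is too close to call; above that, the lower reaction energy is the more negative or less positive one; for both members the reaction energy is taken between the separate, relaxed molecules of the two sides, right-hand side less left-hand side; free energy is meant at 298.15 K, with each molecule as an ideal gas at 1 atm; both reactions join two molecules into one; the entropy lost with the free motion of two molecules enters only the free energy, with a plus sign.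

The reaction energies in electronic energy are -95.0 kcal/mol (the ethyl member) and -92.8 kcal/mol (the hydrogen member); the ethyl member's reaction energy is the lower of the two, by 2.2 kcal/mol.

The ethyl member's reaction energy in free energy amounts to -75.5 kcal/mol, the hydrogen member's to -74.1 kcal/mol, so that the ethyl member lies 1.4 kcal/mol lower.

The difference, the hydrogen member's reaction energy less the ethyl member's, is what a formal exchange would cost or give: the hydrogen member's reaction forwards together with the ethyl member's backwards.

The shifts from electronic energy to free energy are +19.5 kcal/mol (the ethyl member) and +18.7 kcal/mol (the hydrogen member); the difference was +2.2 kcal/mol and becomes +1.4 kcal/mol: a change of 0.8 kcal/mol.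

For 330 counted pairs from 305 reactions of the class, one reaction energy shifts by 19.2 kcal/mol and a pair's difference by 0.4 kcal/mol (median sizes); in eight pairs out of ten the difference changes by 0.8 kcal/mol at most; a lower member can be named in electronic energy in 193 pairs: in free energy the same member is lower in 169, the other in none, and the call is too close in 24; the pairs counted for the class include this pair.

If a pair is a new one of this class, estimate the difference in free energy by the one in electronic energy; eight times out of ten the two lie within 0.8 kcal/mol; of the 193 ranked pairs the ranking survives in 169; for a single reaction energy the median shift is 19.2 kcal/mol: at least twice a difference's 0.4 kcal/mol; the counts compare one setting with the other and give no verdict on the harmonic treatment.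

This pair's own difference changes by 0.8 kcal/mol between the two settings, within the rule's 0.8 kcal/mol; and the ethyl member keeps the lower reaction energy from electronic energy to free energy.

How often such an estimate holds was counted on some computed cases of the class; for further cases it may hold less often.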